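The forecaster's first thought on seeing the structures is that methane would have to do two jobs in one motion. Let us put the molecules on the board: `C/[C:10](O[CH:8]=[O:11])=[C:6](\N)[OH:4].[CH4:9]>>C[CH:10](O[CH:8]([OH:11])[CH3:9])[C:6](N)=[O:4]`. To name them, partner A is `[CH4:9]`, which bears H9 and C9, and partner B is `C/[C:10](O[CH:8]=[O:11])=[C:6](\N)[OH:4]`, which bears O4, C6, H4, C8, C10 and O11. Reading the drawing, C9-H9 breaks and C10-H9 forms, so a hydrogen passes from the methane carbon to the alkene carbon. C8-C9 forms at the formyl carbon. On the other side O4-H4 breaks and O11-H4 forms, so the hydroxyl hydrogen moves across to the formyl oxygen. The product is `CC(O)OC(C)C(N)=O`.

Now the forecast, briefly. The forecaster reasoned that nothing in the drawing acts as a catalyst. It reasoned that the methane bond to hydrogen is among the strongest of all, and that the neutral alkene carbon would have no strong pull on that hydrogen. The forecaster thought that the formyl group and the arriving proton would help the carbon-carbon bond, but expected that help to count for little against the cost of cleaving the alkane and closing the ring. The barrier was therefore expected to lie above the range of ordinary pericyclic steps. The forecaster argued that the methane bond would have to be largely broken before the new bonds to carbon could pay anything back, so that the transition state should be late. The new bond from H9 to C10 was expected to be still stretched at that point. The forecaster judged the proton shift between the oxygens to be the easier motion, and expected H4 to sit close to its finished distance from O11.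

We turn to the calculation, geometry to begin with. At the saddle point the reacting atoms form a ring of eight atoms, and the vibrational analysis shows a single imaginary frequency of 1583i cm-1. For the hydrogen coming from methane the optimised structure has C10-H9 measuring 1.42 Å at the transition state, next to C9-H9 measuring 1.40 Å. The forecast of 1.40 Å for C10-H9 is 0.02 Å shorter than the calculated value and counts as a hit. For the hydrogen between the oxygens we find O11-H4 measuring 1.05 Å and O4-H4 measuring 1.46 Å. On that distance, the forecast of 1.10 Å for O11-H4 is 0.05 Å longer than the calculated value and counts as a hit. The carbon-carbon contact comes out as C8-C9 measuring 2.25 Å.

How far has each bond come? A word on conventions: the bond orders are of Wiberg's kind, in the IAO basis and the charges are IAO charges, at B3LYP-D3(BJ)/def2-SVP. For the proton shift, O11-H4 stands at 75% of its change in bond order at the transition state, and O4-H4 stands at 76% of its change in bond order. For the methane hydrogen, C9-H9 stands at 52% of its change in bond order, and C10-H9 stands at 48% of its change in bond order. For the remaining bond, C8-C9 stands at 34% of its change in bond order. Over the whole set, on average the several forming and breaking bonds stand at 57% of their change in bond order. As to where the saddle point lies on the path, the blind forecast that the transition state would be late does not hold: the transition state is central.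

What remains is the height. For the energies, the level is ωB97M-V/def2-TZVP//B3LYP-D3(BJ)/def2-SVP in the gas phase and the energies are given in electronic energy, unless something else is named; a barrier is counted from the complex of the two partners. With another functional on the same structures we get a barrier of 57.3 kcal/mol in electronic energy above the complex of the two partners at M06-2X/def2-TZVP//B3LYP-D3(BJ)/def2-SVP in the gas phase. Beside it on the board we write a barrier of 57.1 kcal/mol in electronic energy above the complex of the two partners at ωB97M-V/def2-TZVP//B3LYP-D3(BJ)/def2-SVP in the gas phase. The blind forecast of 78.0 kcal/mol for the barrier in electronic energy above the complex of the two partners at ωB97M-V/def2-TZVP//B3LYP-D3(BJ)/def2-SVP in the gas phase lies 20.9 kcal/mol over the calculated value.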